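The question is how high the barrier of the step `C[SiH:1](C)[O:3]/[CH:8]=[CH:9]\[C:7](c1cccc(Cl)c1)=[O:2]>>C[SiH:1](C)[O:2]/[C:7](c1cccc(Cl)c1)=[CH:9]\[CH:8]=[O:3]` comes out, how long the two silicon-oxygen bonds are at the transition state, and where on the path that transition state lies.

The forecaster reasoned that the cis double bond would place O2 and O3 on the same side and that silicon could reach both oxygens at once. The step drawn here, read from left to right, is a 1,5-shift of a silyl group between the two oxygens of a silyl enol ether of a 1,3-dicarbonyl compound.

The structures can be read directly. In `C[SiH:1](C)[O:3]/[CH:8]=[CH:9]\[C:7](=[O:2])c1cccc(Cl)c1` silicon carries two methyl groups and a hydrogen and is bonded to O3. O3 is bonded to C8, C8 is double-bonded to C9, and C9 is joined to C7. C7 bears the chlorinated aryl ring and the carbonyl oxygen O2. In `C[SiH:1](C)[O:2]/[C:7](=[CH:9]\[CH:8]=[O:3])c1cccc(Cl)c1` silicon is bonded to O2 and the carbonyl oxygen is O3. O2-Si1 forms and O3-Si1 breaks. C7-C9 and C8-O3 each rise to a double bond. O2-C7 and C9-C8 each drop to a single bond.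

The forecaster pictured a five-coordinate silicon with both oxygens in roughly apical positions. It argued that no high-energy intermediate should be needed. It reasoned that the migration should be easy, since silicon would readily expand its coordination and the pi system would delocalize the shifting charge. The forecaster judged that the substituents would tune the energetics only mildly. It guessed that a hydrogen in place of a third methyl group on silicon would lower the barrier slightly. It expected the chlorine on the ring to have a small effect on the affinity of O2 for silicon. The forecaster reasoned that the reactant would keep the aryl ketone conjugated to the alkene and that the product would gain conjugation between the new double bond and the aryl ring. It concluded that the two minima should lie close in energy and that the transition state should be nearly symmetric. It expected both silicon-oxygen distances to be stretched beyond a normal bond and still unbroken, with the forming bond a touch longer than the breaking one. The forecaster inferred a definite value for the barrier and a definite length for each of the two bonds, and it expected the transition state to be central.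

Now the answer from the calculation. For the energies, barriers are counted from the reactant at its lowest located minimum; unless something else is named they are given in electronic energy with zero-point energy, in the gas phase, at ωB97M-V/def2-TZVP//B3LYP-D3(BJ)/def2-SVP. The two ends of the step are separated by a reaction energy in electronic energy with zero-point energy between the separate, relaxed molecules of the two sides at ωB97M-V/def2-TZVP//B3LYP-D3(BJ)/def2-SVP in the gas phase that comes to 0.6 kcal/mol. For the climb itself, the calculation gives a barrier in electronic energy with zero-point energy above the reactant at its lowest located minimum at ωB97M-V/def2-TZVP//B3LYP-D3(BJ)/def2-SVP in the gas phase that comes to 7.6 kcal/mol. The blind forecast of 18.0 kcal/mol for the barrier in electronic energy with zero-point energy above the reactant at its lowest located minimum at ωB97M-V/def2-TZVP//B3LYP-D3(BJ)/def2-SVP in the gas phase was 10.4 kcal/mol too high.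

The geometry comes next, starting with the bond that forms. The finished bond shows O2-Si1 measuring 1.72 Å at the product end of the path. The optimised saddle point has O2-Si1 measuring 1.94 Å at the transition state. The forecast of 1.97 Å for O2-Si1 was 0.03 Å too long, which counts as a hit.

The bond that breaks starts from O3-Si1 measuring 1.73 Å at the reactant end of the path. The saddle point has O3-Si1 measuring 1.92 Å at the transition state. The forecast of 1.92 Å for O3-Si1 was exactly right, which counts as a hit. Set side by side, O2-Si1 at the transition state, 1.94 Å, and O3-Si1, 1.92 Å, are about the same.

The electronic side of the saddle point remains. Here bond orders are Wiberg bond orders in the IAO basis and charges are IAO charges, at B3LYP-D3(BJ)/def2-SVP. The computed structure has O2-Si1 with a bond order of 0.45 at the transition state and O3-Si1 with a bond order of 0.46. In the carbon-oxygen chain it has C7-C9 with a bond order of 1.31 and C9-C8 with a bond order of 1.41, and at the two outer bonds C8-O3 with a bond order of 1.42 and O2-C7 with a bond order of 1.40.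

The charges come in pairs. One oxygen has -0.52 e on O3 at the reactant end of the path beside -0.46 e on O3 at the transition state. The other has -0.46 e on O2 at the reactant end of the path beside -0.46 e on O2 at the transition state. Silicon has 1.15 e on Si1 at the reactant end of the path beside 1.13 e on Si1 at the transition state.

That leaves the position of the saddle point on the path. O2-Si1 has made 61% of its change in bond order, and O3-Si1 has made 36% of its change in bond order. Over the whole shift, the two forming and breaking bonds have made 49% of their change in bond order on average. The blind forecast that the transition state would be central holds: the transition state is central.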